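Notes to self on the acyl cyanide to acyl isocyanide shift. Start with the drawings. The tert-butyl member is `CC(C)(C)[C:3](=O)[C:6]#[N:8]>>CC(C)(C)[C:3](=O)[N+:8]#[C-:6]` and the amino member is `N[C:3](=O)[C:6]#[N:8]>>N[C:3](=O)[N+:8]#[C-:6]`. In each, C3 is a carbonyl carbon that carries the cyano group through C6. C3-C6 breaks and C3-N8 forms, so the cyano unit ends up attached through its nitrogen end. The reacting atoms C3, C6 and N8 form a ring of three atoms at the transition state. The one thing changed is the other group on C3. It sits directly on the atom that gives up one bond and takes on the other. The carbonyl oxygen stays where it is in each drawing.

What would one say from the structures alone? The forecaster pictured a bridged arrangement in which the migrating carbonyl carbon would become short of electrons. It reasoned that the lone pair of the amino group would spread this deficiency onto nitrogen. The forecaster thought the tert-butyl group could help only by weaker release of electron density. It reasoned that the amino group would also stabilise the reactant, but expected the effect at the transition state to outweigh this. The forecaster expected the amino compound to have the lower barrier, and it expected a clear gap.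

Conventions for the energies: the level is ωB97M-V/def2-TZVP//B3LYP-D3(BJ)/def2-SVP in the gas phase and the energies are given in electronic energy, unless something else is named; a barrier is counted from the minimum at the reactant end of the path. On which member lies below the other, the blind forecast that the amino member would have the lower barrier does not hold: the barrier in electronic energy above the minimum at the reactant end of the path at ωB97M-V/def2-TZVP//B3LYP-D3(BJ)/def2-SVP in the gas phase for the tert-butyl member, 39.8 kcal/mol, is lower than that for the amino member, 42.6 kcal/mol. As a difference, the barrier in electronic energy above the minimum at the reactant end of the path at ωB97M-V/def2-TZVP//B3LYP-D3(BJ)/def2-SVP in the gas phase of the tert-butyl member lies 2.8 kcal/mol below that of the amino member. The blind forecast of 5.0 kcal/mol for the gap by which the amino member would lie below the other, both barriers taken in electronic energy above the minimum at the reactant end of the path at ωB97M-V/def2-TZVP//B3LYP-D3(BJ)/def2-SVP in the gas phase, came out 7.8 kcal/mol too large.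

Now the two saddle points, bond by bond. For what comes next, bond orders are Wiberg bond orders in the IAO basis, at B3LYP-D3(BJ)/def2-SVP. The bond that C3 gives up is my starting question. For its progress, the share of its change in bond order that C3-C6 has made at the transition state of the amino member, 57%, is smaller than that at the transition state of the tert-butyl member, 63%. The new bond from C3 to the nitrogen end is the other one to check, and here the share of its change in bond order that C3-N8 has made at the transition state of the amino member, 34%, and that at the transition state of the tert-butyl member, 32%, are about the same. In length, C3-N8 at the transition state of the tert-butyl member, 1.94 Å, is longer than that bond at the transition state of the amino member, 1.89 Å. On where the saddle point sits along the path, the transition state is central in both members.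

Where does the step end? For the two isocyanides, the reaction energy in electronic energy between the minima at the two ends of the path at ωB97M-V/def2-TZVP//B3LYP-D3(BJ)/def2-SVP in the gas phase for the tert-butyl member, 11.1 kcal/mol, is lower than that for the amino member, 12.4 kcal/mol.

As a check at the level of the geometries, the optimised structures give a barrier of 44.9 kcal/mol in electronic energy above the minimum at the reactant end of the path at B3LYP-D3(BJ)/def2-SVP in the gas phase for the tert-butyl member. The other compound has a barrier of 47.4 kcal/mol in electronic energy above the minimum at the reactant end of the path at B3LYP-D3(BJ)/def2-SVP in the gas phase for the amino member.

And the length of the breaking bond at the transition state?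

In this pair the lower barrier in electronic energy above the minimum at the reactant end of the path at ωB97M-V/def2-TZVP//B3LYP-D3(BJ)/def2-SVP in the gas phase goes with the longer C3-C6 distance at the transition state.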